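Look at what sits on the reacting atoms in `F[B:2](F)[CH2:4]/[CH:3]=[CH:9]/c1ccc(Br)cc1>>F[B:2](F)[C@@H:9](c1ccc(Br)cc1)[CH:3]=[CH2:4]`. On the left, B2 carries two fluorine atoms and is bonded to the methylene carbon C4. C3 stands between C4 and C9, and C9 carries the bromophenyl ring. On the right, B2 sits on C9, next to that same ring, and C4 has become the methylene end of a vinyl group. Compare the two sides and you can read off the changes: B2-C9 forms and B2-C4 breaks, while C3-C9 drops to a single bond and C4-C3 rises to a double bond. The step drawn here, read from left to right, is a 1,3-borotropic shift of an allylboron compound.

What would you expect from the structures alone? The forecaster pictured the empty orbital on boron overlapping with the alkene. It reasoned that boron would be partially bonded to both end carbons at once, and it concluded that a single transition state should carry the shift with no intermediate. The forecaster argued that the fluorine lone pairs would make boron less electrophilic and that this should push the barrier up. The forecaster thought the ring would lose its conjugation with the double bond, and it concluded that the step should be uphill. Both effects were expected to fix the height of the barrier. The forecaster inferred that an uphill step would bring a late transition state on the product side. The forecaster assumed that bond making and bond breaking would be coupled through the same cyclic array, so neither should precede the other.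

Now to the calculation. The level is B3LYP-D3(BJ)/def2-SVP in the gas phase and the energies are given in electronic energy, unless something else is named; a barrier is counted from the minimum at the reactant end of the path. Bond orders are Wiberg bond orders in the IAO basis and charges are IAO charges.

Keep your eye on B2-C9 and B2-C4. At 24% of the stretch of the path in which the bonds change the electronic energy at B3LYP-D3(BJ)/def2-SVP in the gas phase is 18.1 kcal/mol above the minimum at the reactant end of the path, with B2-C9 at 2.29 Å (bond order 0.16), B2-C4 at 1.58 Å (0.89). Where does the transition state lie? The transition state lies at 57% of the stretch of the path in which the bonds change. Look at B2-C9 and B2-C4 once more at that point: at 57% of the stretch of the path in which the bonds change the electronic energy at B3LYP-D3(BJ)/def2-SVP in the gas phase is 32.8 kcal/mol above the minimum at the reactant end of the path, with B2-C9 at 1.81 Å (bond order 0.53), B2-C4 at 1.87 Å (0.50). At 57% of that stretch the path is not yet at its end: the energy there lies 26.0 kcal/mol above the minimum at the product end of the path. The calculation puts the step at a 6.8 kcal/mol reaction energy in electronic energy between the minima at the two ends of the path at B3LYP-D3(BJ)/def2-SVP in the gas phase.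

Do the two bonds change together or one after the other? B2-C9 is half changed at 53% of the stretch of the path in which the bonds change, and B2-C4 is half changed at 57% of that stretch. The blind forecast that the two bonds would change together along the path is left without a verdict here. As for the position of the transition state, the blind forecast that the transition state would be late does not hold: judged by how far the bond changes have come at the transition state, 53% on average (under 40% early, over 60% late), the transition state is central; the per cent of the stretch says where it lies on the way, which is another measure. The blind forecast that the path would run in one stage holds: the path runs in one stage.

How high is the climb? You find a barrier of 31.5 kcal/mol in electronic energy above the minimum at the reactant end of the path at ωB97M-V/def2-TZVP//B3LYP-D3(BJ)/def2-SVP in the gas phase. Beside it stands a barrier of 32.8 kcal/mol in electronic energy above the minimum at the reactant end of the path at B3LYP-D3(BJ)/def2-SVP in the gas phase. The blind forecast of 27.0 kcal/mol for the barrier in electronic energy above the minimum at the reactant end of the path at B3LYP-D3(BJ)/def2-SVP in the gas phase was 5.8 kcal/mol too low.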